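Five atoms make up the ring in which the bonds change: three nitrogens of the chain and the two alkene carbons, marked with their labels in `C/[N:9]=[N+:5](\C)[N-:3]C(=O)C(F)(F)F.C/[CH:1]=[CH:6]\C>>C[N:9]1[N:5](C)[N:3](C(=O)C(F)(F)F)[C@H:6](C)[C@@H:1]1C`. The step drawn here, read from left to right, is a 1,3-dipolar cycloaddition of an azimine to an alkene. On the left, N9 holds a methyl group and is double-bonded to N5, N5 holds a second methyl group and the formal plus charge, and N3 holds the formal minus charge and the trifluoroacetyl group. In the alkene, C1 and C6 each hold one methyl group, and both methyl groups are drawn on the same side of the double bond. On the right, the five atoms form one saturated ring, running N9, N5, N3, C6, C1 and back to N9, with methyl groups on N9, N5, C6 and C1 and the trifluoroacetyl group on N3. The formal charges are gone. Two bonds form, N9-C1 and N3-C6, and they close the ring. N9-N5 drops to a single bond, and C1-C6 drops to a single bond. Two things stay open from the drawing alone: where the transition state lies on the path, and in what order the two new bonds change.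

The level is B3LYP-D3(BJ)/def2-SVP in the gas phase and the energies are given in electronic energy, unless something else is named; a barrier is counted from the complex of the two partners. The path computed for this step runs through the endo saddle point. By bond order is meant the Wiberg bond order in the IAO basis. The atoms to watch along the path are N9 with C1, and N3 with C6. 24% into the stretch of the path in which the bonds change, the electronic energy at B3LYP-D3(BJ)/def2-SVP in the gas phase stands at 8.8 kcal/mol above the complex of the two partners; N9-C1 is 2.45 Å long (bond order 0.14), N3-C6 is 2.41 Å long (0.13).

Where does the transition state lie? The transition state lies at 49% of the stretch of the path in which the bonds change. How far have the bond changes come there? Judged by how far the bond changes have come, the transition state is early. How high is the climb to that point? The climb comes out as a 12.8 kcal/mol barrier in electronic energy above the complex of the two partners at B3LYP-D3(BJ)/def2-SVP in the gas phase. Beside it stands an 18.0 kcal/mol barrier in electronic energy above the complex of the two partners at ωB97M-V/def2-TZVP//B3LYP-D3(BJ)/def2-SVP in the gas phase.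

Do N9-C1 and N3-C6 change together or one after the other? Along the path N9-C1 and N3-C6 change together. How do the two bonds compare at the transition state? At the transition state, N9-C1 and N3-C6 are about equally far along. Where does each one reach the midpoint of its change? N9-C1 reaches half of its change at 57% of the stretch of the path in which the bonds change, and N3-C6 reaches half of its change at 59% of that stretch. Along the path the bonds change in one stage.

Look again at N9-C1 and N3-C6. 100% into the stretch of the path in which the bonds change, the electronic energy at B3LYP-D3(BJ)/def2-SVP in the gas phase stands at 19.9 kcal/mol below the complex of the two partners; N9-C1 is 1.56 Å long (bond order 0.93), N3-C6 is 1.57 Å long (0.89). At 100% of that stretch the path is not yet at its end: the energy there lies 13.8 kcal/mol above the minimum at the product end of the path. The calculation gives a reaction energy of -33.7 kcal/mol in electronic energy between the minima at the two ends of the path at B3LYP-D3(BJ)/def2-SVP in the gas phase.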